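`CC(=O)[N-:1][N+:8](C)=[CH2:3].C[C:9]#[CH:6]>>CC(=O)[N:1]1[N:8](C)[CH2:3][CH:6]=[C:9]1C`

`CC(=O)[N-:1][N+:8](C)=[CH2:3].FC(F)(F)[C:9]#[CH:6]>>CC(=O)[N:1]1[N:8](C)[CH2:3][CH:6]=[C:9]1C(F)(F)F`

One class holds both reactions shown: taken from left to right as drawn, either one is a 1,3-dipolar cycloaddition of an azomethine imine to an alkyne.

Both reactions start from one and the same azomethine imine, `[CH2:3]=[N+:8](C)[N-:1]C(C)=O`, in which N1 carries an acetyl group and the formal negative charge, and N8 carries a methyl group, the formal positive charge and a double bond to the methylene carbon C3. Its partner on the left-hand side is a terminal alkyne, with the hydrogen on C6 and the substituent on C9: `[CH:6]#[C:9]C` in the methyl member, `[CH:6]#[C:9]C(F)(F)F` in the trifluoromethyl member. The right-hand side of each reaction is a single molecule with a five-membered ring, `CC(=O)[N:1]1[C:9](C)=[CH:6][CH2:3][N:8]1C` in the methyl member and `CC(=O)[N:1]1[C:9](C(F)(F)F)=[CH:6][CH2:3][N:8]1C` in the trifluoromethyl member; the ring runs N1, N8, C3, C6, C9 and back to N1. Two bonds form in both reactions, C3-C6 and N1-C9, and these close the ring. C3-N8 drops to a single bond, C6-C9, a triple bond on the left, is a double bond on the right, and the formal charges on N1 and N8 are gone. The one group changed between the members stands on C9: a methyl group in the methyl member, a trifluoromethyl group in the trifluoromethyl member. C9 is an alkyne carbon on the left-hand side and a ring carbon bonded to N1 on the right-hand side, so on both sides the group sits on an atom whose bonds change.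

Which member has the lower, that is the more negative, reaction energy is said only for differences above 1.0 kcal/mol; both reaction energies are defined alike: the difference between the separate, relaxed molecules of the two sides, with the left-hand side subtracted; only the medium changes; the reaction energies stay electronic and at B3LYP-D3(BJ)/def2-SVP; in the solvent model no structure is relaxed again: reactants and products stand as optimised in the gas phase. In the gas phase the reaction energy of the methyl member is -64.1 kcal/mol and that of the trifluoromethyl member -66.9 kcal/mol, so that the trifluoromethyl member lies 2.8 kcal/mol lower. In a conductor-like polarizable continuum model of acetonitrile, -58.6 kcal/mol is computed as the reaction energy of the methyl member, -64.0 kcal/mol as that of the trifluoromethyl member; the trifluoromethyl member's reaction energy is the lower of the two, by 5.4 kcal/mol. The trifluoromethyl member's reaction energy less the methyl member's equals the energy of an exchange on paper, in which the trifluoromethyl member's reaction runs forwards and the methyl member's backwards. On going from the gas phase to the conductor-like model of acetonitrile the reaction energy of the methyl member shifts by +5.5 kcal/mol, the one of the trifluoromethyl member by +2.9 kcal/mol; the difference was -2.8 kcal/mol and becomes -5.4 kcal/mol: a change of 2.6 kcal/mol. From 92 reactions of this class 79 pairs were formed and counted: signs aside, the median is 5.1 kcal/mol for a reaction energy's shift and 0.7 kcal/mol for a difference's change, and 1.6 kcal/mol bounds the change in eight pairs out of ten; a lower member can be named in the gas phase in 55 pairs: in the conductor-like model of acetonitrile the same member is lower in 52, the other in none, and the call is too close in 3; that count includes this pair. Given a further pair from this class, the difference in the conductor-like model of acetonitrile can be put equal to the one in the gas phase, a rule that is off by 1.6 kcal/mol or less eight times out of ten; the lower member stays the lower in 52 of 55 pairs that can be ranked; the 0.7 kcal/mol of a difference compares with 5.1 kcal/mol for a reaction energy on its own: at least double; what is measured is the change of medium, not the error of the continuum model. Carried over unchanged, this pair's difference would be off by 2.6 kcal/mol, outside the 1.6 kcal/mol allowed; the ranking is the same both times: the trifluoromethyl member lies lower in the gas phase and in the conductor-like model of acetonitrile.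

How often such an estimate holds was counted on some computed cases of the class; for further cases it may hold less often.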